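Which bonds change when this beta-lactone gives up carbon dioxide, and how firm is a number quoted for such a step?

Good question; begin with the groups on the reacting atoms, as the drawing gives them: `CC[C@@:5]1(c2ccc(C(C)=O)cc2)[CH2:2][C:8](=O)[O:6]1>>CC[C:5](c1ccc(C(C)=O)cc1)=[CH2:2].O=[C:8]=[O:6]`. As drawn, from left to right, this step is a loss of carbon dioxide from a beta-lactone ([2+2] cycloreversion to an alkene).

C5 carries an ethyl group and a phenyl ring, and that phenyl ring bears an acetyl group para to C5. C5 is also drawn as a stereocentre with a defined configuration. Its other two bonds run to C2, a methylene carbon with two hydrogens, and to O6, the ring oxygen. C8 is the carbonyl carbon of the lactone: it holds an oxygen outside the ring by a double bond and has single bonds to C2 and O6. The ring of the reactant has four atoms: C5, C2, C8 and O6.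

On the right of the arrow stand two separate molecules. One is an alkene whose end carbon, C2, is a methylene group doubly bonded to C5. The other is carbon dioxide, in which C8 holds O6 and the former carbonyl oxygen by two double bonds.

Now the bonds. C2-C8 breaks and C5-O6 breaks, and the ring is gone. No pair of atoms that was apart in the reactant becomes bonded. The new double bonds lie between atoms that were already joined: C2-C5 rises to a double bond, and O6-C8 rises to a double bond. In the alkene, C5 is no longer a stereocentre.

The geometries come from B3LYP-D3(BJ)/def2-SVP and stay the same at both levels; a reaction energy is the difference between the separate, relaxed molecules of the two sides; all energies are electronic energies in the gas phase. From B3LYP-D3(BJ)/def2-SVP to B3LYP-D3(BJ)/def2-TZVP this step's reaction energy goes from -7.5 kcal/mol to -13.5 kcal/mol: a shift of -6.0 kcal/mol. For this class (172 counted steps), the median shift is -6.0 kcal/mol, with eight of ten between -6.7 kcal/mol and -5.1 kcal/mol; among those counted, this step lies inside that span. For a further step in this class, its reaction energy at B3LYP-D3(BJ)/def2-SVP less 6.0 kcal/mol stands for the one at B3LYP-D3(BJ)/def2-TZVP, allowing 0.9 kcal/mol (how far that span reaches from its median); that margin is on the change of level alone. On this step -7.5 kcal/mol less 6.0 kcal/mol gives -13.5 kcal/mol, which is the value computed at B3LYP-D3(BJ)/def2-TZVP to the tenth.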